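Let us put `[H]/[N:1]=[CH:2]/[CH:7](NN)[OH:8]` on the board and read what sits around the reacting atoms. C7 carries four things: the hydrazine group, the hydroxyl oxygen O8 with its hydrogen H8, the hydrogen H7, and the carbon C2. C2 is doubly bonded to N1, and N1 has a hydrogen of its own. The product is `NN[C:7](=[O:8])[CH2:2][NH2:1]`: a carbonyl group at C7 with the hydrazine group still attached, a methylene group at C2, and an amino group at N1.

We read the bookkeeping straight off the two drawings. H7 leaves C7, and the bond C7-H7 breaks. On the neighbouring carbon the bond C2-H7 forms. H8 leaves the oxygen, and O8-H8 breaks. At the nitrogen the bond N1-H8 forms. C7-O8 rises to a double bond, and C2-N1 drops to a single bond. Two hydrogens change places within one step, and at the saddle point the reacting atoms form a ring of six atoms.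

What do we want to know? How high is the barrier for this double hydrogen shift, and how far does the number depend on the level that we quote? The saddle point and the minima on both sides were optimised at B3LYP-D3(BJ)/def2-SVP; every other level is a single point on those geometries. Before any energy goes on the board we fix our convention: unless something else is named, an energy here is an electronic energy at B3LYP-D3(BJ)/def2-SVP in the gas phase, and a barrier is counted from the minimum at the reactant end of the path.

For the climb to the saddle point, the barrier in electronic energy above the minimum at the reactant end of the path in the gas phase, always with the saddle point and the minima on both sides as optimised at B3LYP-D3(BJ)/def2-SVP, comes to 31.1 kcal/mol at B3LYP-D3(BJ)/def2-SVP, 31.2 kcal/mol at B3LYP/def2-SVP and 35.7 kcal/mol at M06-2X/def2-TZVP. We take the dispersion term by itself, where at B3LYP-D3(BJ)/def2-SVP, in electronic energy, the D3(BJ) dispersion term moves the barrier, counted from the minimum at the reactant end of the path, by 0.1 kcal/mol, which counts as about the same. Then we change to the other level, and set against B3LYP-D3(BJ)/def2-SVP, M06-2X/def2-TZVP//B3LYP-D3(BJ)/def2-SVP raises the barrier, counted from the minimum at the reactant end of the path, by 4.6 kcal/mol, both in electronic energy in the gas phase.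

What about the far end of the path? At the geometry's own level we find a -26.0 kcal/mol reaction energy in electronic energy between the minima at the two ends of the path at B3LYP-D3(BJ)/def2-SVP in the gas phase. With the dispersion term left out the calculation has a -26.0 kcal/mol reaction energy in electronic energy between the minima at the two ends of the path at B3LYP/def2-SVP//B3LYP-D3(BJ)/def2-SVP in the gas phase. The remaining single point yields a -22.7 kcal/mol reaction energy in electronic energy between the minima at the two ends of the path at M06-2X/def2-TZVP//B3LYP-D3(BJ)/def2-SVP in the gas phase.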